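The problem as it is set: the five-membered ring `[H]/N=C1/CCCO1` comes apart into propene and an isocyanate, written with labels as `[H]/N=[C:8]1\[O:2][CH2:1][CH2:5][CH2:4]1>>[CH3:1][CH:5]=[CH2:4].N=[C:8]=[O:2]`. How high is the barrier above the reactant, and which of C1-H5 and C8-C4 is further along at the transition state? The answer is wanted in the following convention. The energies at ωB97X-D3/def2-TZVP are electronic energies with zero-point energy in the gas phase, each side as the set optimised it, the molecules of a side together as one complex: the energies and the saddle point come from the data set of Grambow, Pattanaik and Green, which checked that the motion of the imaginary mode fits the bonds that change and reports no path followed down from the saddle point. Ours, at B3LYP-D3(BJ)/def2-SVP on the set's geometries, are the bond orders (Wiberg, IAO basis), the IAO charges and any energy named at that level.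

Begin with the drawn structures. In the reactant the ring runs C8, O2, C1, C5, C4, and H5 sits on C5. In the products the former H5 sits on C1. So C1-H5 forms, and C5-H5, C8-C4 and C1-O2 break. The reacting atoms, H5 included, form a ring of six at the saddle point.

How high should the barrier be? The forecaster reasoned that a hydrogen handed from one carbon to another is demanding, since it thought neither carbon is polarised toward giving or taking it, a premise that is probably mistaken, as the ring oxygen polarises C1 toward taking a hydride. It also reasoned that so much bonding reorganised at once would find little help from charge. The calculation gives a barrier of 79.6 kcal/mol above the reactant. On the barrier: the blind forecast of 63.0 kcal/mol for the barrier was 16.6 kcal/mol too low. The two sides themselves differ by a reaction energy that comes to 3.7 kcal/mol. The way back has a reverse barrier of 75.9 kcal/mol above the products' complex.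

Where does H5 sit at the saddle point? The forecaster expected it roughly in the middle between the two carbons, a little closer to the carbon it leaves. The calculation finds that C1-H5 at the transition state, 1.34 Å, and C5-H5, 1.32 Å, are about the same. On the new bond to hydrogen: the blind forecast of 1.45 Å for C1-H5 at the transition state was 0.11 Å too long, which counts as a hit. On the old one: the forecast of 1.36 Å for C5-H5 was 0.04 Å too long, which counts as a hit.

How far has each ring bond changed at the saddle point? For the carbon-oxygen bond the calculation gives a C1-O2 distance of 2.39 Å, and C1-O2 has made 78% of its change in bond order. For the carbon-carbon bond it gives a C8-C4 distance of 1.64 Å, and C8-C4 has made 23% of its change in bond order. For the bond that the question sets against it, C1-H5 has made 45% of its change in bond order.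

In short: a barrier of 79.6 kcal/mol above the reactant at ωB97X-D3/def2-TZVP; C1-H5 further along than C8-C4 at the transition state.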